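Which bonds do you have to make in `CCC[C:8]#[N+:4][S-:1].CCOC(=O)[C:5]#[CH:7]>>CCC[c:8]1[n:4][s:1][cH:7][c:5]1C(=O)OCC`? Two form: C8-C5 and S1-C7. The step drawn here, read from left to right, is a 1,3-dipolar cycloaddition of a nitrile sulfide to an alkyne. Start with the left side. One molecule is the nitrile sulfide: C8 bears a propyl chain and is triple-bonded to N4, and N4 is bonded to S1, with a formal positive charge on N4 and a formal negative charge on S1. The other is ethyl propiolate, a terminal alkyne: C5 and C7 share a triple bond, C7 bears a hydrogen, and C5 bears the ethyl ester group. What do you find on the right? One molecule, a five-membered ring of three carbons, one nitrogen and one sulfur, with no formal charges on it. Go round that ring and you meet S1, N4, C8, C5 and C7, and then S1 again. Which bond is gone? No pair of bonded atoms comes apart: C8-N4 and C5-C7, triple bonds on the left, stand as ring bonds on the right. Where are the groups? The propyl chain on C8 and the ester group on C5 stand on neighbouring ring carbons, and the hydrogen on C7 stands next to S1. All energies are electronic energies in the gas phase; by reaction energy is meant the difference between the separate, relaxed molecules of the two sides; both levels are run on one set of geometries, from B3LYP-D3(BJ)/def2-SVP. This step's reaction energy is -88.5 kcal/mol at B3LYP-D3(BJ)/def2-SVP and -92.6 kcal/mol at ωB97M-V/def2-TZVP: the reaction energy shifts by -4.1 kcal/mol. For this class (396 counted steps), the median shift is -6.5 kcal/mol, with eight of ten between -8.3 kcal/mol and -4.7 kcal/mol; this step is among those counted and lies over that span. For a further step in this class, take 6.5 kcal/mol off the value at B3LYP-D3(BJ)/def2-SVP, and the result estimates its reaction energy at ωB97M-V/def2-TZVP, with a margin of 1.8 kcal/mol (how far the span above reaches from its median); it is the shift's spread that the margin measures: how near either level comes to the true value is another matter. On this step: -88.5 kcal/mol less 6.5 kcal/mol gives -95.0 kcal/mol; the value computed at ωB97M-V/def2-TZVP is -92.6 kcal/mol; the difference, 2.4 kcal/mol, is outside the margin.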